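Come to the board and read this step with me: `c1ccc([C:3]2=[CH:2]C[CH:5]=[CH:9]2)cc1.FC[CH:6]=[O:8]>>FC[C@@H:6]1[C@@H:2]2C[C@@H:5]([CH:9]=[C:3]2c2ccccc2)[O:8]1`. The forecaster's first thought on seeing it was that the two ring ends C2 and C5 would close onto the carbonyl. It pictured C6 and O8 acting as the two-atom component. As drawn, from left to right, this step is a hetero-Diels-Alder reaction of a diene with a heterodienophile. Partner A is `[CH:5]1=[CH:9][C:3](c2ccccc2)=[CH:2]C1`, which bears C2, C3, C5 and C9, and partner B is `[O:8]=[CH:6]CF`, which bears C6 and O8.

You can read the changes off the drawing yourself. C2-C6 and C5-O8 form, C3-C9 rises to a double bond, and C2-C3, C9-C5 and C6-O8 each drop to a single bond. The phenyl group sits on C3, and a fluoromethyl group sits on C6. The path in question is the exo one, and at the transition state the reacting atoms form a ring of six atoms.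

Now, what would you say about the two new bonds if you had only these structures? The forecaster reasoned that the phenyl group on C3 would raise electron density at C2. It reasoned that C2 would then pair with the electrophilic carbonyl carbon C6. O8 was thought to close onto C5 later along the path. The forecaster expected C2-C6 to be considerably advanced and C5-O8 to stay long.

And the barrier? The forecaster argued that a carbonyl partner with no outside assistance would be reluctant. It reasoned that the ring would hold its diene ends close, and it judged that the carbon-oxygen pi bond would be costly to give up. And where on the path should the saddle sit? The forecaster thought the reaction would be only mildly exothermic, and it concluded that the saddle would sit near the middle of the path.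

Let us open the calculation and begin with the geometry. The optimised saddle carries a single imaginary frequency of 437i cm-1. Take the carbon-carbon bond: at the saddle you find a C2-C6 distance of 1.89 Å at the transition state. The forecast of 2.05 Å for C2-C6 proved 0.16 Å too long. Now the carbon-oxygen bond, where the same structure shows a C5-O8 distance of 2.22 Å. The forecast of 2.30 Å for C5-O8 proved 0.08 Å too long, which counts as a hit. For scale, the path closes with a C2-C6 distance of 1.56 Å at the product end of the path and a C5-O8 distance of 1.46 Å. What does the motion across the saddle look like? Of the stretching of the two forming bonds in the imaginary mode, C2-C6 makes up 73%.

How high is the climb, then? Here the level is ωB97M-V/def2-TZVP//B3LYP-D3(BJ)/def2-SVP in the gas phase, energies are told in electronic energy with zero-point energy and a barrier is measured from the separated molecules, save where something else is named. The calculation gives a 17.7 kcal/mol barrier in electronic energy with zero-point energy above the separated molecules at ωB97M-V/def2-TZVP//B3LYP-D3(BJ)/def2-SVP in the gas phase. The blind forecast of 22.0 kcal/mol for the barrier in electronic energy with zero-point energy above the separated molecules at ωB97M-V/def2-TZVP//B3LYP-D3(BJ)/def2-SVP in the gas phase proved 4.3 kcal/mol too high.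

Next, the electrons, and a word on terms: by bond order is meant the Wiberg bond order in the IAO basis, by charge the IAO charge, at B3LYP-D3(BJ)/def2-SVP. Which way does charge travel between the partners? Look at the orbitals, where you have the HOMO of partner A at -5.8 eV at B3LYP-D3(BJ)/def2-SVP and the LUMO of partner B at -1.3 eV at B3LYP-D3(BJ)/def2-SVP. The gap from the HOMO of partner B to the LUMO of partner A at B3LYP-D3(BJ)/def2-SVP, 6.4 eV, is larger than the gap from the HOMO of partner A to the LUMO of partner B at B3LYP-D3(BJ)/def2-SVP, 4.5 eV. At the saddle, partner A has given up 0.31 e of charge at the transition state, and partner B has taken up 0.31 e of charge at the transition state. On the oxygen you go from a charge of -0.38 e on O8 at the reactant end of the path to a charge of -0.51 e on O8 at the transition state.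

How far have the bonds come? Inside the diene the transition state has a bond order of 1.36 for C3-C9, a bond order of 1.25 for C2-C3 and a bond order of 1.49 for C9-C5. The carbonyl stands at a bond order of 1.39 for C6-O8. For the two forming bonds, the bond order of C5-O8 at the transition state, 0.26, is smaller than that of C2-C6, 0.55. Put as progress, C2-C6 stands at 57% of its change in bond order at the transition state, and C5-O8 stands at 29% of its change in bond order. The two forming bonds have made 43% of their change in bond order on average. As to the look of the saddle, the blind forecast that the transition state would be central holds: this is a central transition state.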